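A: How high is the barrier in this molecule?

B: Turn to the drawing before any figure.

`c1ccc(Sc2[c:8]([c:9](-[c:2]3[cH:7]c4c(n[c:3]3[Cl:4])cccc4)[c:5](c(N)n2)[C:1]#N)[C:6]#N)cc1`

B: The moving part is C9-C2, the bond joining a pyridine ring to a quinoline ring. No bond forms or breaks along the way, and start and end are drawn alike. The motion is a turn around the bond linking two aromatic rings, by way of the flat form.

A: What sits around that bond?

B: The pyridine ring also carries an amino group and a phenylthio group. Next to the axis, C3 bears a chlorine, C7 bears a hydrogen, C5 bears a cyano group and C8 bears a cyano group. In the flat form C5 lines up with C7, and C8 with C3.

A: What supplied the structures and the energies?

B: The neural network potential OrbMol v2 produced both energies and geometries.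

A: The forecaster took the rings to stand almost perpendicular at the start, holding chlorine and hydrogen away from both cyano groups. In the flat form, the chlorine pressed against the cyano group on C8 seemed to dominate the barrier. Cyano groups, slim and linear, seemed able to splay outward, yet the phenylthio group and the amino group limited that escape. A stretched central bond and buckled rings were thought to absorb part of the load, while the hydrogen on C7 facing the cyano group on C5 added a further share. The forecaster settled on a substantial barrier, with slow turning but no firm locking.

A: What came out of the calculation, then?

B: The scale is gas-phase electronic energy, from the starting form, unless noted. The turn takes a climb of 30.3 kcal/mol in electronic energy to the saddle point, and it costs a barrier of 31.8 kcal/mol in free energy at 298 K, low modes after Grimme. The path started from a single starting conformer.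

A: How did the forecast of the height fare?

B: The guess for the barrier in electronic energy, 20.0 kcal/mol, proved 10.3 kcal/mol too low.

A: And how do the two minima compare?

B: The end minus the start comes to 0.0 kcal/mol in electronic energy, and the two count as level. In free energy at 298 K the end lies at 0.1 kcal/mol against the start.

A: How do the rings sit along the path, and how did the forecast of the starting twist fare?

B: In the first minimum the twist of one ring against the other is about 70°, at the transition state 12°, in the second minimum about 75°. On the twist at the start the forecaster said 83°, which is about 13° too wide.

A: What do the atoms around the axis do on the way?

B: The torsion angle C5-C9-C2-C3 measures 170° at the saddle. C9-C2 moves from 1.48 Å through 1.50 Å in the transition structure to 1.48 Å. At the transition state the angle C9-C2-C7 comes to 118°; it is 121° in the first minimum and 121° in the second minimum.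

A: Which contacts are tightest at the transition state?

B: Where C5 passes C7, C1···H7 closes to 2.07 Å in the transition state. Where C8 passes C3, the nearest approach is C6···Cl4 at 2.77 Å.

A: What reference stands behind these figures?

B: The potential aims to copy ωB97M-V/def2-TZVPD.

A: Was the other passage followed too?

B: The passage with C5 facing C3 was not computed.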